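`c1(Cl)ccc2[c:2]([NH:4][C:5](/[CH:7]=[CH:3]/c3cc([N+]([O-])=O)ccc3)=[O:6])[cH:8]cnc2c1`

I start with the rings. One is a benzene ring bearing a nitro group. The other is a quinoline, a benzene ring fused to a pyridine ring, with a chlorine on its benzo half. An alkene arm, C3 to C7, leaves the benzene ring meta to the nitro group and runs to the carbonyl carbon C5. C5 holds O6 and N4, and N4 holds H4 and the quinoline carbon C2. Here is the drawing: `c1(Cl)ccc2[c:2]([NH:4][C:5](/[CH:7]=[CH:3]/c3cc([N+]([O-])=O)ccc3)=[O:6])[cH:8]cnc2c1` I read the moving part off it: C5-N4. The step is a turn about the carbon-nitrogen bond of an N-aryl amide. I follow the turn from one minimum to the other. The coordinates and energies were produced by OrbMol v2, a neural network potential.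

The forecaster read the start as the less favoured cis-type amide, with the quinoline ring across from O6 and facing the vinyl arm, and took the end as the ordinary arrangement, so it judged the motion downhill. In the end form it saw the ring hydrogen on C8 lying near O6 in a weak attractive contact, with the ring staying fairly near the amide plane despite some twist from the peri hydrogen on the other side of C2. It charged the start form with crowding between the aryl ring and the vinyl hydrogen on C7, and with less well arranged bond dipoles. It traced the barrier to breaking the overlap between the N4 lone pair and the carbonyl, an overlap already weakened by the nitrogen's donation into the electron-poor chloroquinoline ring and by the carbonyl's conjugation with the styryl alkene. It therefore placed the climb from the stable form below that of a simple gas-phase secondary amide, and the climb from the higher-lying start below that again. At the saddle it pictured N4 pyramidalizing, its lone pair leaving the carbonyl system, and C5-N4 stretching almost to a single bond.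

Now the calculation. I begin with the groups on N4, read against O6. At the outset H4 stands on the side of O6, and at the finish C2 does. I want the angles along the way. The dihedral angle O6-C5-N4-H4 is about 5° at the outset, 74° at the top and about 180° at the finish. The dihedral angle O6-C5-N4-C2 moves from about -165° through -63° at the top to about 0°. I pause and picture the saddle. At the top both groups on N4 lean toward O6, one on each face of the carbonyl plane. Then I count around the nitrogen. The total of the bond angles around N4 moves from 359° through about 345° at the top to 360°. I turn to the energies. Barriers count from the starting minimum, as gas-phase electronic energy. The path crosses a saddle point 12.0 kcal/mol above the start. The path began from a single initial conformer. I set that against the forecast. The guess for the barrier, 13.0 kcal/mol, lay 1.0 kcal/mol too high. Now the two ends. Counted from the start, the final form is 2.3 kcal/mol lower. For end minus start the forecast came to -4.0 kcal/mol, 1.7 kcal/mol too low. That leaves a return barrier of 14.3 kcal/mol. I go back to the bond I picked at the start. At the outset C5-N4 is 1.38 Å, at the top 1.45 Å, at the finish 1.38 Å. For the axis at the saddle point the forecast stood at 1.44 Å, 0.01 Å too short. The carbonyl gets a look too. C5-O6 is 1.22 Å at the outset, 1.20 Å at the top and 1.21 Å at the finish. Then the arms on either side of the amide. The twist about C5-C7 (zero when flat) is about 15° at the outset, about 0° at the top and about 0° at the finish. The twist about N4-C2 (zero when flat) is about 35° at the outset, about 20° at the top and about 0° at the finish. I note where the energies come from. The potential imitates ωB97M-V/def2-TZVPD. I keep one limit in view. Just one of the two paths over the top was computed.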